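`COC(=O)[C:2]1=[CH:8][C@@H:5]2[C@H](OC(C)=O)C[C@H:3]1[O:4][C:6]2=O`

Two bonds have to break and none is drawn as forming: C5-C6 and C3-O4, in `COC(=O)[C:2]1=[CH:8][C@@H:5]2[C@H](OC(C)=O)C[C@H:3]1[O:4][C:6]2=O>>COC(=O)[C:2]1=[CH:3]C[C@@H](OC(C)=O)[CH:5]=[CH:8]1.O=[C:6]=[O:4]`. As drawn, from left to right, this step is a retro-Diels-Alder loss of carbon dioxide from the bicyclic adduct of a 2-pyrone and an alkene. Check that against the atoms. C6 is the carbonyl carbon of the lactone bridge; it is joined to C5 on one side and through O4 to C3 on the other. Cut C5-C6 and C3-O4, and O4 and C6 leave with the second oxygen as `O=[C:6]=[O:4]`, where O4-C6 rises to a double bond. What remains is `COC(=O)[C:2]1=[CH:3]C[C@@H](OC(C)=O)[CH:5]=[CH:8]1`, a ring of six carbons. The ester group stays on C2, and the acetate group stays on the carbon next to C5. The drawing demands more of that ring: C2-C3 rises to a double bond, C5-C8 rises to a double bond, and C8-C2 drops to a single bond. How these changes are spaced along the way is a matter for the calculation.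

Throughout, the level is B3LYP-D3(BJ)/def2-SVP in the gas phase and the energies are given in electronic energy, unless something else is named; a barrier is counted from the minimum at the reactant end of the path. Further, the bond orders are of Wiberg's kind, in the IAO basis and the charges are IAO charges.

Where on the path does the transition state lie? The transition state lies at 51% of the stretch of the path in which the bonds change. What are C5-C6 and C3-O4 like in that region? 49% into the stretch of the path in which the bonds change, the electronic energy at B3LYP-D3(BJ)/def2-SVP in the gas phase stands at 31.5 kcal/mol above the minimum at the reactant end of the path; C5-C6 is 1.81 Å long (bond order 0.57), C3-O4 is 2.14 Å long (0.30).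

How high is the summit of the step? The calculation gives the step a 31.6 kcal/mol barrier in electronic energy above the minimum at the reactant end of the path at B3LYP-D3(BJ)/def2-SVP in the gas phase. Beside it stands a 37.9 kcal/mol barrier in electronic energy above the minimum at the reactant end of the path at ωB97M-V/def2-TZVP//B3LYP-D3(BJ)/def2-SVP in the gas phase.

Do C3-O4 and C5-C6 break together, or one after the other? Along the path C3-O4 changes before C5-C6. A bare claim of order deserves a check: how far along the stretch does each bond reach the midpoint of its change? C3-O4 reaches half of its change at 39% of the stretch of the path in which the bonds change, and C5-C6 reaches half of its change at 57% of that stretch. And at the transition state itself, which bond stands further on? C3-O4 is further along than C5-C6 at the transition state. How far have the bond changes come there overall? Judged by how far the bond changes have come at the transition state, 55% on average (under 40% early, over 60% late), the transition state is central; the per cent of the stretch says where it lies on the way, which is another measure.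

What remains of C5-C6 and C3-O4 on the far side of the summit? 95% into the stretch of the path in which the bonds change, the electronic energy at B3LYP-D3(BJ)/def2-SVP in the gas phase stands at 12.3 kcal/mol above the minimum at the reactant end of the path; C5-C6 is 2.36 Å long (bond order 0.09), C3-O4 is 2.46 Å long (0.03). Note that the point at 95% of that stretch is not the path's end: its energy stands 21.2 kcal/mol above the minimum at the product end of the path. The step has a reaction energy in electronic energy between the minima at the two ends of the path at B3LYP-D3(BJ)/def2-SVP in the gas phase that comes to -8.9 kcal/mol.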